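Let us start with the bonds, and you can follow them on the labelled reactant `[H]/[N:7]=[C:6](/[CH:1]=[CH:9]/[NH2:5])[CH3:10]`. Two bonds break: C9-H9 is lost, and C10-C6 is lost as well. One bond forms: C10-H9 is the new bond. What does that mean for the atoms? The methyl carbon C10 leaves C6 and picks up H9, the hydrogen that stood on C9, so methane `C` departs. What stays is `[NH:7]=[C:6]=[CH:1][C-:9]=[NH2+:5]`, drawn with a formal negative charge on C9 and a formal positive charge on N5.

Now trace the drawing of the chain. N5-C9 rises to a double bond. C1-C9 drops to a single bond. C6-C1 rises to a double bond, so C6 ends up with a double bond on each side.

How do the reacting atoms arrange themselves on the way? At the saddle point they form a ring of five atoms: H9, C9, C1, C6 and C10.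

The saddle point and the minima on both sides of it were optimised at B3LYP-D3(BJ)/def2-SVP; every other level is a single point on those geometries. So here are your questions. How high is the barrier for this loss of methane? How does the number move when the level changes while the geometries stay as they are? And what happens to the reaction energy?

You need a convention for the energies, so take this down: energies are given in electronic energy at B3LYP-D3(BJ)/def2-SVP in the gas phase, unless something else is named, and a barrier is counted from the minimum at the reactant end of the path.

Barriers come next, one level after another. The calculation finds that, on the geometries optimised at B3LYP-D3(BJ)/def2-SVP, the saddle point's and those of the minima on both sides, the barrier in electronic energy above the minimum at the reactant end of the path in the gas phase comes to 87.0 kcal/mol at B3LYP-D3(BJ)/def2-SVP, 93.2 kcal/mol at M06-2X/def2-TZVP and 93.0 kcal/mol at ωB97M-V/def2-TZVP.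

What about the reaction energy? At the geometry's own level the calculation gives a 56.4 kcal/mol reaction energy in electronic energy between the minima at the two ends of the path at B3LYP-D3(BJ)/def2-SVP in the gas phase. Next the calculation gives a 56.8 kcal/mol reaction energy in electronic energy between the minima at the two ends of the path at M06-2X/def2-TZVP//B3LYP-D3(BJ)/def2-SVP in the gas phase. The third level gives a 55.3 kcal/mol reaction energy in electronic energy between the minima at the two ends of the path at ωB97M-V/def2-TZVP//B3LYP-D3(BJ)/def2-SVP in the gas phase.

Now you can turn to the shifts of the barrier, in the same order of levels. According to the calculation, set against B3LYP-D3(BJ)/def2-SVP, M06-2X/def2-TZVP//B3LYP-D3(BJ)/def2-SVP raises the barrier, counted from the minimum at the reactant end of the path, by 6.1 kcal/mol, both in electronic energy in the gas phase. And for the remaining level, set against B3LYP-D3(BJ)/def2-SVP, ωB97M-V/def2-TZVP//B3LYP-D3(BJ)/def2-SVP raises the barrier, counted from the minimum at the reactant end of the path, by 5.9 kcal/mol, both in electronic energy in the gas phase.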